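`CCC(=O)[C@@H:6]([C:9]#[CH:8])[O:7][CH:4]=[CH2:2]`

The reacting atoms C2, C4, O7, C6, C9 and C8 close a ring of six at the transition state, with the propanoyl carbonyl group s-cis to the forming C6-C9 double bond. The reactant `CCC(=O)[C@@H:6]([C:9]#[CH:8])[O:7][CH:4]=[CH2:2]` holds five of the six links of that ring already. C6, which also bears the propanoyl group, is bonded to the ether oxygen O7 and to the alkyne carbon C9, and O7 carries the vinyl group made of C4 and C2. The missing link is C2-C8, which forms. On the opposite side of the ring O7-C6 breaks. Around the ring the remaining bonds shift: C4-O7 rises to a double bond, C6-C9 rises to a double bond, C2-C4 drops to a single bond, and the triple bond C9-C8 is reduced to a double one. The product `CCC(=O)[CH:6]=[C:9]=[CH:8][CH2:2][CH:4]=[O:7]` is thus an allene across C6, C9 and C8, with an aldehyde at C4 joined to it through the methylene C2.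

How high does this one saddle point lie, and from which minimum is the height counted? An energy needs a stated convention: the level is ωB97M-V/def2-TZVP//B3LYP-D3(BJ)/def2-SVP in the gas phase and the energies are given in electronic energy, unless something else is named; a barrier is counted from the reactant at its lowest located minimum. By that convention the rearrangement has a 32.2 kcal/mol barrier in electronic energy above the reactant at its lowest located minimum at ωB97M-V/def2-TZVP//B3LYP-D3(BJ)/def2-SVP in the gas phase. The path that leads back from the saddle point ends in a minimum of its own. For the same saddle point the calculation also yields a 29.3 kcal/mol barrier in electronic energy above the minimum at the reactant end of the path at ωB97M-V/def2-TZVP//B3LYP-D3(BJ)/def2-SVP in the gas phase.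

What do other levels give for the same structures? In the calculation, on the geometries optimised at B3LYP-D3(BJ)/def2-SVP, the saddle point's and those of the minima on both sides, the barrier in electronic energy above the reactant at its lowest located minimum in the gas phase comes to 25.9 kcal/mol at B3LYP-D3(BJ)/def2-SVP, 32.6 kcal/mol at M06-2X/6-31G(d), 28.6 kcal/mol at PBE0-D3(BJ)/def2-SVP, 27.8 kcal/mol at PBE0-D3(BJ)/def2-TZVP and 32.2 kcal/mol at ωB97M-V/def2-TZVP. Set against the level of the geometry, in electronic energy in the gas phase, the change from B3LYP-D3(BJ)/def2-SVP to M06-2X/6-31G(d)//B3LYP-D3(BJ)/def2-SVP raises the barrier, counted from the reactant at its lowest located minimum, by 6.7 kcal/mol. With the next functional, in electronic energy in the gas phase, the change from B3LYP-D3(BJ)/def2-SVP to PBE0-D3(BJ)/def2-SVP//B3LYP-D3(BJ)/def2-SVP raises the barrier, counted from the reactant at its lowest located minimum, by 2.7 kcal/mol, and in electronic energy in the gas phase, the change from B3LYP-D3(BJ)/def2-SVP to PBE0-D3(BJ)/def2-TZVP//B3LYP-D3(BJ)/def2-SVP raises the barrier, counted from the reactant at its lowest located minimum, by 1.9 kcal/mol.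

What does a surrounding continuum do to the count? For toluene, going from the gas phase to a conductor-like polarizable continuum model of toluene at B3LYP-D3(BJ)/def2-SVP, in electronic energy, moves the barrier, counted from the reactant at its lowest located minimum, by 0.7 kcal/mol, which counts as about the same, while going from the gas phase to the SMD (solvation model based on density) continuum model of toluene at B3LYP-D3(BJ)/def2-SVP, in electronic energy, lowers the barrier, counted from the reactant at its lowest located minimum, by 1.2 kcal/mol. For acetonitrile, going from the gas phase to a conductor-like polarizable continuum model of acetonitrile at B3LYP-D3(BJ)/def2-SVP, in electronic energy, lowers the barrier, counted from the reactant at its lowest located minimum, by 1.4 kcal/mol, and going from the gas phase to the SMD (solvation model based on density) continuum model of acetonitrile at B3LYP-D3(BJ)/def2-SVP, in electronic energy, lowers the barrier, counted from the reactant at its lowest located minimum, by 1.7 kcal/mol.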